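Let us start with what is drawn. The diene `[CH2:3]=[CH:9]/[CH:7]=[CH:4]/C1CC1` carries a cyclopropyl ring on its terminus C4, while the other terminus, C3, is a plain methylene end. The alkene `N#C/[CH:8]=[CH:2]\C#N` has a cyano group on each of its carbons, C8 and C2, both on one side of the double bond. Two bonds form, C3-C8 and C4-C2, so the reacting atoms close a ring of six, and the approach we look at is the exo one. In the same step C9-C7 rises to a double bond, while C3-C9, C7-C4 and C8-C2 drop to single bonds.

How high is the climb? The forecaster reasoned that two cyano groups on the alkene pair well with an alkyl-substituted diene. It expected a barrier below that of an unactivated pair. The forecaster thought the cyclopropyl group would help as a donor, but that its size at the bonding carbon C4 would count against a very low value. For the reaction energy, the forecaster reasoned that trading two pi bonds for two sigma bonds should release the usual amount, and it expected the two neighbouring cyano groups on the new ring to take some of that back.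

Now we need a convention: the level is ωB97M-V/def2-TZVP//B3LYP-D3(BJ)/def2-SVP in the gas phase and the energies are given in electronic energy, unless something else is named; a barrier is counted from the separated molecules. With that fixed, the calculation gives a 16.1 kcal/mol barrier in electronic energy above the separated molecules at ωB97M-V/def2-TZVP//B3LYP-D3(BJ)/def2-SVP in the gas phase. On the height of the saddle point: the blind forecast of 17.5 kcal/mol for the barrier in electronic energy above the separated molecules at ωB97M-V/def2-TZVP//B3LYP-D3(BJ)/def2-SVP in the gas phase came out 1.4 kcal/mol too high, which counts as a hit. The blind forecast of -38.0 kcal/mol for the reaction energy in electronic energy between the separate, relaxed molecules of the two sides at ωB97M-V/def2-TZVP//B3LYP-D3(BJ)/def2-SVP in the gas phase came out 10.3 kcal/mol too high.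

That is one number for this saddle point, and we can walk on through the kinds of energy. Zero-point energy is the vibrational energy that a molecule keeps even in its ground vibrational state. Including it, we have an 18.0 kcal/mol barrier in electronic energy with zero-point energy above the separated molecules at ωB97M-V/def2-TZVP//B3LYP-D3(BJ)/def2-SVP in the gas phase. The thermal terms come next, and we write down a 17.2 kcal/mol barrier in enthalpy above the separated molecules at ωB97M-V/def2-TZVP//B3LYP-D3(BJ)/def2-SVP in the gas phase. Then comes the free energy, with a 31.1 kcal/mol barrier in free energy (harmonic, 1 atm) above the separated molecules at ωB97M-V/def2-TZVP//B3LYP-D3(BJ)/def2-SVP in the gas phase. Treating the low modes separately, we obtain a 31.7 kcal/mol barrier in free energy (low modes after Grimme, 1 atm) above the separated molecules at ωB97M-V/def2-TZVP//B3LYP-D3(BJ)/def2-SVP in the gas phase. Changing the standard state as well leaves us with a 29.8 kcal/mol barrier in free energy (low modes after Grimme, 1 M) above the separated molecules at ωB97M-V/def2-TZVP//B3LYP-D3(BJ)/def2-SVP in the gas phase.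

Finally we keep the geometries and change the level: the barrier in electronic energy above the separated molecules in the gas phase, always with the saddle point and the minima on both sides as optimised at B3LYP-D3(BJ)/def2-SVP, comes to 10.0 kcal/mol at B3LYP-D3(BJ)/def2-SVP, 20.1 kcal/mol at B3LYP/6-31G(d), 13.0 kcal/mol at M06-2X/6-311+G(d,p), 11.9 kcal/mol at M06-2X/6-31G(d) and 16.1 kcal/mol at ωB97M-V/def2-TZVP.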